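Bonds to make and break in `[H]/N=[CH:1]/[N:7]=[CH2:3]>>[H]/N=[C-:1]/[NH+:7]=[CH2:3]`: N7-H1 to make, C1-H1 to break. The class of this step gathers steps that start from one molecule, drawn from two public data sets and recomputed alike, in each of which, as here, a hydrogen-nitrogen bond forms and a carbon-hydrogen bond breaks. Membership goes by the changing bonds and by which of them share an atom, not by what else the molecule bears; the largest member has 9 non-hydrogen atoms. Now the reactant, atom by atom, for when I come back to this. It is one neutral open chain of four heavy atoms, with no formal charge anywhere and no ring. The chain starts at an unlabelled terminal nitrogen, which carries one hydrogen of its own and a double bond to C1. C1 carries H1 as its one hydrogen and a single bond to N7. N7 carries no hydrogen in the reactant; its bonds are that single bond to C1 and a double bond to C3. C3 closes the chain as a methylene end with two hydrogens. C1 and N7 are directly bonded, so H1 passes between neighbouring atoms, and the step needs no second molecule. What is new in the product: the former H1 stands on N7, which now bears a formal plus charge, and C1, left with no hydrogen, bears a formal minus charge. The two formal charges cancel, so the product as drawn is neutral overall. On geometries from B3LYP-D3(BJ)/def2-SVP throughout: electronic energies in the gas phase, with barriers from the minimum at the reactant end of the path. This step's barrier reads 75.1 kcal/mol at B3LYP-D3(BJ)/def2-SVP and 81.5 kcal/mol at ωB97M-V/def2-TZVP, a move by +6.4 kcal/mol. In its class, 223 steps computed alike, the same change comes to -0.8 kcal/mol in the median and to between -2.2 kcal/mol and +1.9 kcal/mol in eight of ten: this step lies over the upper end of that span. Here the allowance outweighs the class's median move, -0.8 kcal/mol; for a next step computed alike expect the barrier at ωB97M-V/def2-TZVP within 2.7 kcal/mol of its barrier at B3LYP-D3(BJ)/def2-SVP plus the class's median: in the class itself that held for eight of ten or more of the steps. Left as it stands, this step's 75.1 kcal/mol at B3LYP-D3(BJ)/def2-SVP lies 6.4 kcal/mol from its barrier at ωB97M-V/def2-TZVP; with the median added the sum reads 74.3 kcal/mol and misses by 7.2 kcal/mol: outside the allowance; for this one step adding the median widens the miss. This step belongs to the 223 steps counted.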